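The bonds that have to change are all on this drawing: `C[C@:8]12[C@H](CC#N)C[C@H:1]([N:2]=[N:3]1)[N:7]=[N:4]2>>C[C:8]1=[N:3][N:2]=[CH:1]C[C@H]1CC#N.[N:7]#[N:4]`. C8-N4 breaks and N7-C1 breaks. Between atoms that start apart, no bond forms. C8-N3 rises to a double bond, and C1-N2 rises to a double bond. N2-N3 drops to a single bond, and N4-N7 rises to a triple bond.

Let us read the reactant slowly. C8 and C1 are bridgeheads, joined by three bridges of two atoms each: N3 and N2, N4 and N7, and a two-carbon bridge. C8 carries a methyl group, and the bridge carbon next to C8 carries the cyanomethyl group. Once N4 and N7 leave as dinitrogen, we are left with a six-membered ring of C8, N3, N2, C1 and two further carbons.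

The step drawn here, read from left to right, is a retro-Diels-Alder loss of dinitrogen from the bicyclic adduct of an azine and an alkene.

The saddle point and the minima on both sides are optimised at B3LYP-D3(BJ)/def2-SVP, and every other level here is a single point on those structures. So we have questions to put. How high is the barrier at each level? How far does each level stand from the geometry's own level? What reaction energy does each level give?

The level is B3LYP-D3(BJ)/def2-SVP in the gas phase and the energies are given in electronic energy, unless something else is named; a barrier is counted from the reactant at its lowest located minimum.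

We take the shifts first, one functional after another, and inside a functional one basis set after another. To begin, going from B3LYP-D3(BJ)/def2-SVP to M06-2X/6-31G(d)//B3LYP-D3(BJ)/def2-SVP, in electronic energy in the gas phase, raises the barrier, counted from the reactant at its lowest located minimum, by 2.6 kcal/mol. With that functional and its other basis set, going from B3LYP-D3(BJ)/def2-SVP to M06-2X/def2-TZVP//B3LYP-D3(BJ)/def2-SVP, in electronic energy in the gas phase, raises the barrier, counted from the reactant at its lowest located minimum, by 1.6 kcal/mol. The next functional has one basis set on our list, and going from B3LYP-D3(BJ)/def2-SVP to PBE0-D3(BJ)/def2-SVP//B3LYP-D3(BJ)/def2-SVP, in electronic energy in the gas phase, raises the barrier, counted from the reactant at its lowest located minimum, by 3.6 kcal/mol. The closing functional comes with two basis sets. For the opening one of these, going from B3LYP-D3(BJ)/def2-SVP to ωB97X-D/6-311+G(d,p)//B3LYP-D3(BJ)/def2-SVP, in electronic energy in the gas phase, raises the barrier, counted from the reactant at its lowest located minimum, by 3.2 kcal/mol. For the other, going from B3LYP-D3(BJ)/def2-SVP to ωB97X-D/def2-TZVP//B3LYP-D3(BJ)/def2-SVP, in electronic energy in the gas phase, raises the barrier, counted from the reactant at its lowest located minimum, by 3.1 kcal/mol.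

Now we can write the barriers themselves on the board, in the same order. Keeping the structures of the saddle point and of the minima on both sides as B3LYP-D3(BJ)/def2-SVP gave them, the barrier in electronic energy above the reactant at its lowest located minimum in the gas phase is 9.9 kcal/mol at B3LYP-D3(BJ)/def2-SVP, 12.4 kcal/mol at M06-2X/6-31G(d), 11.5 kcal/mol at M06-2X/def2-TZVP, 13.4 kcal/mol at PBE0-D3(BJ)/def2-SVP, 13.1 kcal/mol at ωB97X-D/6-311+G(d,p) and 13.0 kcal/mol at ωB97X-D/def2-TZVP.

That leaves the two ends of the step: the bicyclic reactant on one side, and the six-membered ring and dinitrogen, each relaxed on its own, on the other. The geometry's own level gives a -33.5 kcal/mol reaction energy in electronic energy between the separate, relaxed molecules of the two sides at B3LYP-D3(BJ)/def2-SVP in the gas phase. The opening pair on our list gives a -33.0 kcal/mol reaction energy in electronic energy between the separate, relaxed molecules of the two sides at M06-2X/6-31G(d)//B3LYP-D3(BJ)/def2-SVP in the gas phase and a -38.5 kcal/mol reaction energy in electronic energy between the separate, relaxed molecules of the two sides at M06-2X/def2-TZVP//B3LYP-D3(BJ)/def2-SVP in the gas phase. The lone level in the middle gives a -25.6 kcal/mol reaction energy in electronic energy between the separate, relaxed molecules of the two sides at PBE0-D3(BJ)/def2-SVP//B3LYP-D3(BJ)/def2-SVP in the gas phase. The closing pair gives a -35.5 kcal/mol reaction energy in electronic energy between the separate, relaxed molecules of the two sides at ωB97X-D/6-311+G(d,p)//B3LYP-D3(BJ)/def2-SVP in the gas phase and a -37.0 kcal/mol reaction energy in electronic energy between the separate, relaxed molecules of the two sides at ωB97X-D/def2-TZVP//B3LYP-D3(BJ)/def2-SVP in the gas phase.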